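Bonds to make and break in `C[C:1](=[CH2:4])[N-:8][N+:5]#[C:7]c1ccc(Cl)cc1>>C[C:1]1=[N:8][N:5]=[C:7](c2ccc(Cl)cc2)[CH2:4]1`: C7-C4 is the one new bond, and no bond is drawn as breaking outright.

As drawn, from left to right, this step is a 1,5-electrocyclisation of an N-vinyl nitrile imine.

The other drawn changes run along the chain. N8-C1 rises to a double bond. C1-C4 drops to a single bond. C7-N5 starts as a triple bond and is drawn as a double bond in the product.

Reading the chain from one end: the methylene carbon C4 is doubly bonded to C1, C1 carries the methyl group and N8, N8 is bonded to N5, and N5 is bonded to C7, which carries the chlorophenyl ring. The formal charges are a minus on N8 and a plus on N5. The product `CC1=NN=C(c2ccc(Cl)cc2)C1` holds a five-membered ring and has no formal charges.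

So what is open? How wide is the gap between the two closing carbons at the saddle point? How far has the new bond come, and where do the other bonds stand at that moment? Does charge move on either closing carbon? How high is the climb, and where does the step end?

Convention for everything on bonds and atoms: charges are IAO charges and bond orders are Wiberg bond orders in the IAO basis, at B3LYP-D3(BJ)/def2-SVP.

The optimised saddle point has a single imaginary frequency of 418i cm-1. The closing carbons stand apart with a C7-C4 distance of 2.41 Å at the transition state, set against a C7-C4 distance of 1.51 Å at the product end of the path.

For the new bond, the calculation has a bond order of 0.32 for C7-C4 at the transition state. C7-C4 has covered 27% of the way to its product bond order. Along the chain the same structure has a bond order of 1.30 for N8-C1, a bond order of 1.54 for C1-C4 and a bond order of 1.97 for C7-N5. Between the two nitrogens stands a bond order of 1.36 for N8-N5.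

Now the charge on the two closing carbons. C7 has a charge of 0.05 e on C7 at the reactant end of the path and a charge of 0.04 e on C7 at the transition state. For C4 the values are a charge of -0.39 e on C4 at the reactant end of the path and a charge of -0.38 e on C4 at the transition state.

Where between reactant and product does this structure lie? This is an early transition state. And the course of the bond changes? Along the path the bonds change in one stage.

Now the height. The level is ωB97M-V/def2-TZVP//B3LYP-D3(BJ)/def2-SVP in the gas phase, the energies are given in free energy (harmonic, 1 atm) and a barrier is counted from the reactant at its lowest located minimum, unless something else is named. The climb comes out as a barrier of 14.0 kcal/mol at ωB97M-V/def2-TZVP//B3LYP-D3(BJ)/def2-SVP in the gas phase, in free energy (harmonic, 1 atm), above the reactant at its lowest located minimum.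

Does a surrounding continuum move the barrier? At B3LYP-D3(BJ)/def2-SVP, in electronic energy, the SMD (solvation model based on density) continuum model of acetonitrile in place of the gas phase moves the barrier, counted from the reactant at its lowest located minimum, by 0.3 kcal/mol: the two values count as about the same.

The step ends with a reaction energy of -48.4 kcal/mol at ωB97M-V/def2-TZVP//B3LYP-D3(BJ)/def2-SVP in the gas phase, in free energy (harmonic, 1 atm), between the reactant and the product, each at its lowest located minimum.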